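The structures as drawn are `[C@@H]1(O)[C@@H](O)[C@@H:2](O[C@H]1CO)SC[C@@H]1[C@@H]([C@H](O)[C@@H](O)[C@H](O1)OC)O.O=C1c2ccccc2C(=O)[N:7]1[O:1]>>C([C@H]1O[C@@H]([C@@H]([C@@H](O)[C@H]1O)O)OC)S[C:2]1O[C@H]([C@H](O)[C@H]1O)CO.c12ccccc2C([N:7](C1=O)[OH:1])=O`. The substrate joins a six-membered ring and a five-membered ring through a methylene group and a sulfur atom. The six-membered ring carries a methoxy group and three hydroxyl groups. In the latter ring, C2 carries H2 and the sulfur atom, and it is bonded to the ring oxygen and to a ring carbon that bears a hydroxyl group. In the phthalimide oxyl, O1 sits on N7, and N7 stands between two carbonyl groups of a ring fused to a benzene ring.

What has to change? On the right, C2 keeps the sulfur atom, the ring oxygen and the ring carbon, and the former H2 stands on O1. As drawn, the step is a hydrogen atom transfer to the phthalimide N-oxyl radical. C2-H2 breaks and H2-O1 forms.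

How long is the bond that has to break? The substrate has C2-H2 of length 1.08 Å at the reactant end.

Where does H2 stand between C2 and O1 in the saddle-point structure? The optimised structure has 1.28 Å for H2-O1 and 1.29 Å for C2-H2 at the saddle. The hydroxyl group on N7 has H2-O1 of length 0.98 Å in the path's last minimum.

O1 is drawn with a single bond to N7 on both sides. Does the length of N7-O1 stay the same? For this bond the computation returns N7-O1 at 1.25 Å at the reactant end, an N7-O1 distance of 1.32 Å in the transition state and an N7-O1 distance of 1.36 Å at the product end.

What is the barrier? Counting starts at the complex of the two partners, with gas-phase electronic energy. OrbMol v2 (a neural network potential) gave both geometries and energies. The potential was trained to match ωB97M-V with def2-TZVPD. Every electronic energy holds a correction from a small network taught on related steps at the potential's target DFT level. The step comes with an activation barrier of 18.3 kcal/mol. The barrier starts from a single conformer and arrangement of the partners, and a lower one may exist.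

And how do the two sides of the step compare? The calculation arrives at a reaction energy of -2.5 kcal/mol between the minima at either end, with the products together as one complex. Electronic energies contain no zero-point energy, while a hydrogen moves in this step. The drawing leaves out a hydrogen bond from a hydroxyl hydrogen that stays on its atom to a carbonyl oxygen (two bonds from N7), present at all three points. The drawing leaves out a hydrogen bond from the former H2 to a bridging oxygen (four bonds from C2), present at the end.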